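Student: In `O=[CH:2][C:7](=O)C[CH2:1][CH:5]=O>>O=[C:7]1C[CH2:1]1.O=[CH:2][CH:5]=O`, which bonds are exchanged, and how far has each come at the saddle point?

Tutor: Look at the drawn reactant, `O=[CH:2][C:7](=O)C[CH2:1][CH:5]=O`, and see what sits on the four labelled carbons. C2 and C5 are the two aldehyde carbons at the two tips of the chain. C7 is the ketone carbon, bonded to C2 on one side and to an unlabelled methylene on the other. C1 is the second methylene, bonded to that unlabelled methylene and to C5. The products are `O=[C:7]1C[CH2:1]1`, a three-membered ring that carries a carbonyl group, and `O=[CH:2][CH:5]=O`, in which the two formyl groups are joined directly.

Comparing the two sides gives the bookkeeping. C1-C5 breaks and C7-C2 breaks. C1-C7 forms, which closes the three-membered ring over the unlabelled methylene. C2-C5 forms and joins the two formyl carbons. The four reacting carbons make up a ring of four atoms at the transition state.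

What would one expect from the structures alone? The forecaster reasoned that a four-centre swap of single bonds should be orbitally unfavourable. It thought that closing a small ring at a carbonyl carbon would add to the cost, and that the fragmentation would gain hardly any conjugation in return. On those grounds the forecaster expected a very high barrier. For the geometry, the forecaster argued that C1-C5 should have to stretch a good deal for C1 to reach C7. The forecaster pictured C2-C5 as only partly made at that point, so it expected the breaking bond to be the further along of the two.

Now the saddle point itself. The calculation gives 1.66 Å for C1-C7 and 1.99 Å for C2-C5 and 2.37 Å for C1-C5 and 1.86 Å for C7-C2 at the transition state. For the breaking bond next to the methylene, the forecast of 2.15 Å for C1-C5 came out 0.22 Å too short. For the new bond between the formyl carbons, the forecast of 2.05 Å for C2-C5 came out 0.06 Å too long, which counts as a hit.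

How far has each bond come? That question is put to the bond orders. A word on what they are: bond orders are Wiberg bond orders in the IAO basis and charges are IAO charges, at B3LYP-D3(BJ)/def2-SVP on the data set's geometries. On how far the two breaking bonds have come: C1-C5 has made 85% of its change in bond order at the transition state, and C7-C2 has made 54% of its change in bond order. On the two forming bonds: C1-C7 has made 64% of its change in bond order, and C2-C5 has made 35% of its change in bond order. On which of the two bonds at C5 is further along: the blind forecast that C1-C5 would be further along than C2-C5 at the transition state holds: at the transition state, C2-C5 is less advanced than C1-C5. Averaging over the ring, on average the four forming and breaking bonds stand at 59% of their change in bond order at the transition state, and the saddle point is central.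

Does any of the four carbons stand out in charge? The calculation gives a charge of -0.28 e on C1 at the transition state, beside a charge of 0.24 e on C5, a charge of 0.22 e on C2 and a charge of 0.27 e on C7.

Only now the energies, with a word on convention: unless something else is named, an energy here is an electronic energy at B3LYP-D3/TZVP in the gas phase, and a barrier is counted from the reactant as the data set optimised it on its own. The energies are the RGD1 data set's own, at B3LYP-D3/TZVP; the set assigned the saddle point to this reaction with a trained classifier and reports no path followed from it at a DFT level; bond orders and charges are ours, at B3LYP-D3(BJ)/def2-SVP on the data set's geometries. The climb from the chain comes out of the calculation as a 99.0 kcal/mol barrier in electronic energy at B3LYP-D3/TZVP in the gas phase (above the reactant as the data set optimised it on its own). On the height: the blind forecast of 75.0 kcal/mol for the barrier in electronic energy at B3LYP-D3/TZVP in the gas phase (above the reactant as the data set optimised it on its own) came out 24.0 kcal/mol too low. Setting the two sides against each other, the calculation gives a reaction energy of 50.4 kcal/mol in electronic energy at B3LYP-D3/TZVP in the gas phase (between the molecules of the two sides, each as the data set optimised it on its own). For the back reaction, in which the small ring and the dialdehyde recombine to the chain, the calculation gives a 48.6 kcal/mol reverse barrier in electronic energy at B3LYP-D3/TZVP in the gas phase (above the separate products, each as the data set optimised it on its own).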